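`Cl[C:9]#[N+:7][N-:5]c1ccccc1.CS[C:1]#[CH:4]>>CS[c:1]1[c:9](Cl)[n:7][n:5](-c2ccccc2)[cH:4]1`

`Cl[C:9]#[N+:7][N-:5]c1ccccc1.C[C:1]#[CH:4]>>C[c:1]1[c:9](Cl)[n:7][n:5](-c2ccccc2)[cH:4]1`

Taken from left to right as drawn, each of the two reactions is a 1,3-dipolar cycloaddition of a nitrile imine to an alkyne.

Both reactions have the same nitrile imine on the left-hand side, with chlorine on C9 and a phenyl ring on N5, and in both the alkyne carries a hydrogen on C4. Beside the nitrile imine stands the alkyne `[CH:4]#[C:1]SC` in the methylthio member and the alkyne `[CH:4]#[C:1]C` in the methyl member. The right-hand side of each reaction is a single molecule with a ring of five atoms, C1, C9, N7, N5 and C4: `CS[c:1]1[cH:4][n:5](-c2ccccc2)[n:7][c:9]1Cl` in the methylthio member and `C[c:1]1[cH:4][n:5](-c2ccccc2)[n:7][c:9]1Cl` in the methyl member. This ring has two bonds that the left-hand side lacks, C9-C1 and N5-C4. The triple bonds C9-N7 and C1-C4 of the left-hand side are gone, and each of these atom pairs is joined within the ring. The formal charges on N7 and N5 are also gone. The one group that is changed stands on C1: a methylthio group, bound through sulfur, in the methylthio member, and a methyl group in the methyl member. On the left-hand side, C1 is an atom of the alkyne triple bond; on the right-hand side, it is the ring atom bonded to C9 and C4. On each side, the group sits on an atom whose bonds change.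

Only the medium changes; the reaction energies stay electronic and at B3LYP-D3(BJ)/def2-SVP; reaction energies are ranked with their signs, the more negative being the lower, and not ranked at 1.0 kcal/mol or less apart; reactants and products keep their gas-phase structures, and the solvent model is applied to these in a single-point calculation; both reaction energies are defined alike: the difference between the separate, relaxed molecules of the two sides, with the left-hand side subtracted.

The reaction energies in the gas phase are -113.5 kcal/mol (the methylthio member) and -112.3 kcal/mol (the methyl member): a difference of 1.2 kcal/mol, and the methylthio member lies lower.

In a conductor-like polarizable continuum model of toluene the reaction energy of the methylthio member is -112.8 kcal/mol and that of the methyl member -111.6 kcal/mol; the difference comes to 1.2 kcal/mol, and the lower value belongs to the methylthio member.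

The methyl member's reaction energy less the methylthio member's equals the energy of an exchange on paper, in which the methyl member's reaction runs forwards and the methylthio member's backwards.

Between the gas phase and the conductor-like model of toluene the shifts in reaction energy are +0.7 kcal/mol for the methylthio member, +0.7 kcal/mol for the methyl member: the difference stays at +1.2 kcal/mol, the same to the tenth.

From 199 reactions of this class 190 pairs were formed and counted: the median sizes are 0.8 kcal/mol for the shift of a reaction energy and 0.3 kcal/mol for the change of a difference; in eight pairs out of ten the change stays at 0.7 kcal/mol or less; 136 pairs can be ranked in the gas phase, and in the conductor-like model of toluene the ranking is unchanged in 126, reversed in none and lost, as too close, in 10; the pairs counted for the class include this pair.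

For one more pair from the class, the difference in the conductor-like model of toluene can be put equal to the one in the gas phase, a rule that is off by 0.7 kcal/mol or less eight times out of ten; in 126 of the 136 ranked pairs the lower member stays the same; one reaction energy alone shifts by 0.8 kcal/mol in the median, at least double the 0.3 kcal/mol of a difference; the accuracy of the continuum model is not what these counts test.

In this pair the difference is the same to the tenth at both settings, within the rule's 0.7 kcal/mol; the ranking is the same both times: the methylthio member lies lower in the gas phase and in the conductor-like model of toluene.

How often such an estimate holds was counted on some computed cases of the class; for further cases it may hold less often.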